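Student: How high is the barrier when the carbamoyl carbon moves from carbon to oxygen in this amino acid amide, and how well can one estimate the saddle point from the drawing alone?

Let us begin with what the forecaster had in hand. It saw the two drawn structures, `N[C:6](=O)[C@@H:2](N)[C:1](O)=[O:8]` and `N[C:6](=O)[O:8]/[C:1](O)=[CH:2]/N`, together with the bonds that change, the method and the medium. It saw no energy, no distance and no bond order. Everything it said therefore came from connectivity.

Read the drawing yourself. C6 is the amide carbon, and in the reactant it hangs on C2, the carbon that also carries the amino group. C2 is joined to C1, the carbon of the acid group, and C1 carries the doubly bonded oxygen O8. In the product the bond C2-C6 is lost and C6-O8 is a new bond. The bond C2-C1 rises to a double bond, and C1-O8 drops to a single bond. The reacting atoms C6, C2, C1 and O8 close a ring of four atoms at the saddle point.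

From that ring the forecaster reasoned toward the barrier. It argued that a migrating carbon in a four-centre arrangement could not overlap well with both partners at once. It also expected the angles at C1 to be severely compressed. The forecaster thought that the amino group on C2 would help by feeding the developing double bond, and that the amide nitrogen on C6 would support the carbon while it is partly detached. It concluded that the step should cost less than a bare alkyl shift of the same kind, yet that it should remain a costly one.

For the geometry, the forecaster pictured O8 approaching C6 from a distance while C2-C6 had not yet let go. It expected C2-C6 to be considerably stretched, and it expected C6-O8 to be partly made but still long. The forecaster assumed that the product would not lie very different in energy from the reactant. It inferred that the saddle point should sit midway along the path.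

Now to the calculation, geometry to begin with. As to the course of the reaction, the path runs in one stage. The saddle point carries a single imaginary frequency of 741i cm-1. The bond to be given up starts from a C2-C6 distance of 1.57 Å at the reactant end of the path. The optimised saddle point has a C2-C6 distance of 2.17 Å at the transition state. On this distance, the forecast of 2.05 Å for C2-C6 was 0.12 Å too short, which counts as a hit. The other contact ends as a C6-O8 distance of 1.35 Å at the product end of the path. On the way there the structure shows a C6-O8 distance of 1.78 Å at the transition state. The forecast of 1.95 Å for C6-O8 was 0.17 Å too long.

Distances tell only part of how the bonds stand, and for the rest a convention is needed: bond orders are Wiberg bond orders in the IAO basis and charges are IAO charges, at B3LYP-D3(BJ)/def2-SVP. In these terms, C2-C6 has covered 68% of the way to its product bond order at the transition state, and C6-O8 has covered 42% of the way to its product bond order. The two bonds of the frame that only change their order appear as C2-C1 with a bond order of 1.29 and C1-O8 with a bond order of 1.25. Over the pair of bonds made and given up, on average the two forming and breaking bonds stand at 55% of their change in bond order. The computed measure of how evenly the changes run is a synchronicity of 0.76 at the transition state. Where does that place the saddle point on the path? The blind forecast that the transition state would be central holds: the saddle point is central.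

The charges can be followed atom by atom. C6 goes from a charge of 0.41 e on C6 at the reactant end of the path to a charge of 0.51 e on C6 at the transition state. C2 goes from a charge of -0.09 e on C2 at the reactant end of the path to a charge of -0.19 e on C2 at the transition state.

Last come the energies, and they too need their convention: barriers are counted from the minimum at the reactant end of the path; unless something else is named they are given in electronic energy, in the gas phase, at ωB97M-V/def2-TZVP//B3LYP-D3(BJ)/def2-SVP. The two ends of the path are separated by a reaction energy of 20.8 kcal/mol in electronic energy between the minima at the two ends of the path at ωB97M-V/def2-TZVP//B3LYP-D3(BJ)/def2-SVP in the gas phase. At this level, the product lies higher in energy, relative to the reactant, than the forecaster assumed. Two other functionals were tried on the same geometries. One yields a 71.1 kcal/mol barrier in electronic energy above the minimum at the reactant end of the path at B3LYP-D3(BJ)/def2-SVP in the gas phase. Another yields a 72.9 kcal/mol barrier in electronic energy above the minimum at the reactant end of the path at M06-2X/def2-TZVP//B3LYP-D3(BJ)/def2-SVP in the gas phase. The answer to your question is a 72.5 kcal/mol barrier in electronic energy above the minimum at the reactant end of the path at ωB97M-V/def2-TZVP//B3LYP-D3(BJ)/def2-SVP in the gas phase. Set against that number, the blind forecast of 52.0 kcal/mol for the barrier in electronic energy above the minimum at the reactant end of the path at ωB97M-V/def2-TZVP//B3LYP-D3(BJ)/def2-SVP in the gas phase was 20.5 kcal/mol too low.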